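`N#C[C:3]1(N)[CH:6]=[C:4](N)[NH:9]1`

Ring first: C3, C6, C4 and N9 are the four atoms in which every bond change of this step happens. In the reactant `N#C[C:3]1(N)[CH:6]=[C:4](N)[NH:9]1` they make up a four-membered ring as drawn. C3 carries the cyano group and an amino group, C6 carries one hydrogen, C4 carries the other amino group, and N9 is the ring nitrogen with its own hydrogen. The product `[H]/[N:9]=[C:4](N)/[CH:6]=[C:3](/N)C#N` is an open chain, so exactly one ring bond has to go. That bond is C3-N9, which breaks. The other three bonds of the ring stay and trade places in the drawing. C3-C6 rises to a double bond. C4-C6 drops to a single bond. C4-N9 rises to a double bond, which leaves N9 as an imine nitrogen that still holds its hydrogen. At the saddle point the reacting atoms form a ring of four atoms. Whole step for later: `N#C[C:3]1(N)[CH:6]=[C:4](N)[NH:9]1>>[H]/[N:9]=[C:4](N)/[CH:6]=[C:3](/N)C#N`.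

Note to self on the setup. The saddle point and the minima on both sides were optimised at B3LYP-D3(BJ)/def2-SVP in the gas phase, and every other level named below is a single point on those structures.

Questions to carry along. How high is the climb out of the reactant minimum? How much energy does the opening of the ring release? What does the dispersion term do to the barrier? Which way does the barrier move when the level changes, and by how much?

Convention for these notes: energies are given in electronic energy at B3LYP-D3(BJ)/def2-SVP in the gas phase, unless something else is named, and a barrier is counted from the minimum at the reactant end of the path. At the geometry's own level the ring opening has a 10.8 kcal/mol barrier in electronic energy above the minimum at the reactant end of the path at B3LYP-D3(BJ)/def2-SVP in the gas phase. The open chain comes with a reaction energy of -23.4 kcal/mol in electronic energy between the minima at the two ends of the path at B3LYP-D3(BJ)/def2-SVP in the gas phase.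

Next, the same method with the dispersion term taken out, where the step has an 11.0 kcal/mol barrier in electronic energy above the minimum at the reactant end of the path at B3LYP/def2-SVP//B3LYP-D3(BJ)/def2-SVP in the gas phase. On that term itself: at B3LYP-D3(BJ)/def2-SVP, in electronic energy, the D3(BJ) dispersion term moves the barrier, counted from the minimum at the reactant end of the path, by 0.2 kcal/mol, which counts as about the same. The two ends of the path are then linked by a reaction energy of -23.3 kcal/mol in electronic energy between the minima at the two ends of the path at B3LYP/def2-SVP//B3LYP-D3(BJ)/def2-SVP in the gas phase.

Then the two single points with the other basis set. The calculation finds a 15.6 kcal/mol barrier in electronic energy above the minimum at the reactant end of the path at M06-2X/def2-TZVP//B3LYP-D3(BJ)/def2-SVP in the gas phase. Against the starting level, in electronic energy in the gas phase, the change from B3LYP-D3(BJ)/def2-SVP to M06-2X/def2-TZVP//B3LYP-D3(BJ)/def2-SVP raises the barrier, counted from the minimum at the reactant end of the path, by 4.8 kcal/mol. Here the opening comes with a reaction energy of -19.7 kcal/mol in electronic energy between the minima at the two ends of the path at M06-2X/def2-TZVP//B3LYP-D3(BJ)/def2-SVP in the gas phase.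

One level left to go through, which assigns the step a 15.0 kcal/mol barrier in electronic energy above the minimum at the reactant end of the path at ωB97M-V/def2-TZVP//B3LYP-D3(BJ)/def2-SVP in the gas phase. Its value for the opening is a reaction energy of -18.4 kcal/mol in electronic energy between the minima at the two ends of the path at ωB97M-V/def2-TZVP//B3LYP-D3(BJ)/def2-SVP in the gas phase. As for the shift, in electronic energy in the gas phase, the change from B3LYP-D3(BJ)/def2-SVP to ωB97M-V/def2-TZVP//B3LYP-D3(BJ)/def2-SVP raises the barrier, counted from the minimum at the reactant end of the path, by 4.2 kcal/mol.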